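Both reactants are four-membered cyclic esters, `C[C@H:3]1[CH2:8][O:6][C:9]1=O` and `N[C@H:3]1[CH2:8][O:6][C:9]1=O`. The ring is made of C3, C8, O6 and C9, and C9 is the carbonyl carbon. Written out with labels, the methyl case reads `C[C@@H:3]1[C:9](=O)[O:6][CH2:8]1>>C[CH:3]=[C:9]=O.[O:6]=[CH2:8]`. Two ring bonds break: C3-C8 is lost, and O6-C9 is lost as well. What remains of the ring is a ketene built on C3 and C9, and formaldehyde built on O6 and C8. The one thing that is changed sits directly on C3, an atom that gives up one bond: a methyl group in one member, an amino group in the other. Everything else is drawn the same.

What would a chemist make of that swap with only the drawings in hand? The forecaster reasoned that the substituted end of a ketene carries extra electron density. It thought a methyl group would be tolerable there. The forecaster argued that a nitrogen lone pair on that carbon would be repelled and would find no useful conjugation. It expected part of this penalty to show up at the saddle point. The forecaster also thought the amino group might tie itself weakly to the carbonyl oxygen in the reactant, which it expected to steady the amino reactant. The forecaster therefore expected the methyl member to have the lower barrier, with the amino member somewhat above it.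

A word on conventions: energies are given in electronic energy at ωB97X-D3/def2-TZVP in the gas phase, unless something else is named, and a barrier is counted from the reactant as the data set optimised it. The energies at ωB97X-D3/def2-TZVP are those of the data set of Grambow, Pattanaik and Green; the set checked for each saddle point that the motion of the imaginary mode fits the bonds that change and reports no path followed down from any of them; bond orders, charges and any energy named at B3LYP-D3(BJ)/def2-SVP are ours, on the data set's geometries. On which barrier lies below the other: the blind forecast that the methyl member would have the lower barrier does not hold: the barrier in electronic energy at ωB97X-D3/def2-TZVP in the gas phase (above the reactant as the data set optimised it) for the methyl member, 62.7 kcal/mol, is higher than that for the amino member, 60.2 kcal/mol. The blind forecast of 3.0 kcal/mol for the gap by which the methyl member would lie below the other, both barriers taken in electronic energy at ωB97X-D3/def2-TZVP in the gas phase (above the reactant as the data set optimised it), came out 5.5 kcal/mol too large. Put as one difference, the barrier in electronic energy at ωB97X-D3/def2-TZVP in the gas phase (above the reactant as the data set optimised it) of the amino member lies 2.5 kcal/mol below that of the methyl member.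

Now the two saddle points, where the reacting atoms form a ring of four atoms in each member. The group stands on C3. The bond to ask about at once is C3-C8, and the optimised structures say that C3-C8 at the transition state of the amino member, 2.31 Å, is longer than that bond at the transition state of the methyl member, 2.13 Å. The other breaking bond lies across the ring, and there O6-C9 at the transition state of the methyl member, 1.95 Å, is longer than that bond at the transition state of the amino member, 1.89 Å. On position, the transition state is late in both members. For the energy of the whole step, the reaction energy in electronic energy at ωB97X-D3/def2-TZVP in the gas phase (between the two sides as the data set optimised them) for the methyl member, 36.1 kcal/mol, is lower than that for the amino member, 39.9 kcal/mol.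

The charges come next, and the charges are IAO charges and the bond orders are of Wiberg's kind, in the IAO basis, at B3LYP-D3(BJ)/def2-SVP on the data set's geometries. At the substituted carbon, the charge on C3 at the transition state of the methyl member, -0.28 e, is more negative than that at the transition state of the amino member, -0.18 e. At the carbonyl carbon beside it, the charge on C9 at the transition state of the methyl member, 0.48 e, is more positive than that at the transition state of the amino member, 0.40 e. On the formaldehyde side, the charge on C8 at the transition state of the methyl member, 0.10 e, is more positive than that at the transition state of the amino member, 0.07 e, and the charge on O6 at the transition state of the amino member, -0.40 e, is more positive than that at the transition state of the methyl member, -0.46 e.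

Which of these charges goes with the barrier in this pair?

In this pair the lower barrier in electronic energy at ωB97X-D3/def2-TZVP in the gas phase goes with the less negative charge on O6 at the transition state.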